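Read the groups on the reacting atoms straight off the drawing: `Clc1cccc([N:5]=[N+:9]=[N-:1])c1.C[C:6]#[C:4]Br>>C[c:6]1[n:5](-c2cccc(Cl)c2)[n:9][n:1][c:4]1Br`. The step drawn here, read from left to right, is a 1,3-dipolar cycloaddition of an azide to an alkyne. The azide end N5 carries the chlorophenyl ring directly, with the chlorine meta to that nitrogen. N9 in the middle carries the formal positive charge and N1 at the end the formal negative charge; neither bears a substituent. In the alkyne, C6 bears a methyl group and C4 bears a bromine atom, with a triple bond between the two carbons. Two bonds form: N5-C6 joins the substituted azide nitrogen to the methyl-bearing carbon, and N1-C4 joins the terminal nitrogen to the bromine-bearing carbon. The product is a triazole, a five-membered ring that runs N5, N9, N1, C4, C6 and back to N5, with no formal charge on any of its atoms. C6-C4, the triple bond of the alkyne, is drawn as a ring bond of the product. Every barrier is taken from the separated molecules; the geometries are those optimised in the gas phase, and a solvent model enters by single-point energies on them; the level is B3LYP-D3(BJ)/def2-SVP throughout, and the kind of energy is electronic. The barrier of this step is 16.2 kcal/mol in the gas phase, 16.8 kcal/mol in a conductor-like polarizable continuum model of toluene: the change of medium shifts the barrier by +0.6 kcal/mol. In the class as counted, 486 steps, the median shift of the barrier is +1.1 kcal/mol; eight of ten lie between +0.6 kcal/mol and +1.7 kcal/mol; this step, itself counted, lies at the lower edge of that span. Turning to a further step of this class, add 1.1 kcal/mol to the value in the gas phase, and the result estimates that step's barrier in the conductor-like model of toluene, the margin being 0.6 kcal/mol, the span's greatest distance from the median; the margin is as wide as the shift scatters in the class and says nothing of a model's accuracy; with 0.6 kcal/mol of margin on 1.1 kcal/mol, eight cases of ten share the sign of the shift, while its size runs from +0.6 kcal/mol to +1.7 kcal/mol. Taking this step as the case, 16.2 kcal/mol plus 1.1 kcal/mol is 17.3 kcal/mol, while the conductor-like model of toluene gives 16.8 kcal/mol; the gap, 0.5 kcal/mol, lies inside the margin; had nothing been added, 0.6 kcal/mol would lie between the two.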